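`[CH:2]#[N+:4][NH-:1].CC[C:8](C)=[CH2:5]`

Let us put both reactions on the board and start with what sits where. The dipole is `[CH:2]#[N+:4][NH-:1]`: C2 carries one hydrogen, N4 stands in the middle with a formal plus charge, and N1 carries the other hydrogen with a formal minus charge. Each partner has a methylene end, C5, double-bonded to C8. In the ethyl member, `[CH2:5]=[C:8](C)CC`, C8 holds a methyl group and an ethyl group. In the nitro member, `[CH2:5]=[C:8](C)[N+](=O)[O-]`, C8 holds the same methyl group and a nitro group. That one group is all we change, and it stands directly on a reacting atom. Two bonds form, C2-C8 and N1-C5, while C8-C5 drops to a single bond and C2-N4 drops to a double bond, and the products `CC[C@]1(C)C=NNC1` and `C[C@]1([N+](=O)[O-])C=NNC1` each hold a ring of five atoms.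

What would one look for from these structures alone? The forecaster reasoned that the dipole would have a high-lying occupied orbital. It argued that lowering the empty orbital of the partner should speed the cycloaddition. The ethyl-methyl alkene was expected to keep its empty orbital high and to interact weakly with the dipole. The nitro group was expected to drop the empty orbital of its alkene sharply and to make C5 electrophilic for attack by N1. The forecaster concluded that the nitro member would have the lower barrier. It also thought that the gap would be capped because the orientation of the partners would not be the one best matched to the orbital coefficients.

What follows is electronic energy at ωB97M-V/def2-TZVP on geometries from B3LYP-D3(BJ)/def2-SVP in the gas phase wherever nothing else is named, with each barrier counted from the separated molecules. The blind forecast that the nitro member would have the lower barrier holds: the barrier in electronic energy above the separated molecules at ωB97M-V/def2-TZVP//B3LYP-D3(BJ)/def2-SVP in the gas phase for the nitro member, 4.7 kcal/mol, is lower than that for the ethyl member, 11.6 kcal/mol. On the size of the gap, the blind forecast of 5.0 kcal/mol for the gap by which the nitro member would lie below the other, both barriers taken in electronic energy above the separated molecules at ωB97M-V/def2-TZVP//B3LYP-D3(BJ)/def2-SVP in the gas phase, came out 1.9 kcal/mol too small, which counts as a hit. Read from the ethyl member to the nitro member, the barrier in electronic energy above the separated molecules at ωB97M-V/def2-TZVP//B3LYP-D3(BJ)/def2-SVP in the gas phase of the nitro member lies 6.9 kcal/mol below that of the ethyl member. Staying with the two barriers for a moment, the barrier in electronic energy above the separated molecules at B3LYP-D3(BJ)/def2-SVP in the gas phase for the nitro member, 1.5 kcal/mol, is lower than that for the ethyl member, 8.2 kcal/mol.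

Now we turn to the transition state of each member and take the new bonds one at a time. The varied group stands on C8. Let us ask about C2-C8 now. C2-C8 at the transition state of the nitro member, 2.37 Å, is longer than that bond at the transition state of the ethyl member, 2.29 Å. Next comes the bond at the neighbouring carbon, N1-C5. N1-C5 at the transition state of the nitro member, 2.25 Å, is shorter than that bond at the transition state of the ethyl member, 2.41 Å.

How far have the two new bonds come in each member? A word on terms: by bond order is meant the Wiberg bond order in the IAO basis, at B3LYP-D3(BJ)/def2-SVP. The mean share of their change in bond order that the two forming bonds have made at the transition state of the ethyl member, 25%, and that at the transition state of the nitro member, 26%, are about the same. Where on the path does that put the saddle points? The transition state is early in both members. How evenly do the two bonds change? The synchronicity at the transition state of the ethyl member, 0.94, is larger than that at the transition state of the nitro member, 0.87.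

Where does each step end, once the ring is closed? The reaction energy in electronic energy between the separate, relaxed molecules of the two sides at ωB97M-V/def2-TZVP//B3LYP-D3(BJ)/def2-SVP in the gas phase for the ethyl member, -65.6 kcal/mol, and that for the nitro member, -66.6 kcal/mol, are about the same.

Does the C2-C8 distance at the transition state go along with the barrier in this pair?

In this pair the lower barrier in electronic energy above the separated molecules at ωB97M-V/def2-TZVP//B3LYP-D3(BJ)/def2-SVP in the gas phase goes with the longer C2-C8 distance at the transition state.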